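The question is how high the barrier of the step `Cl[C:9]([CH:1]=[CH2:8])=[CH2:5].N#C[C:2](C#N)=[CH2:6]>>N#C[C:2]1(C#N)[CH2:5][C:9](Cl)=[CH:1][CH2:8][CH2:6]1` is, and what exactly is meant when one figure is quoted for it.

Two bonds form, C8-C6 and C5-C2, and they tie the chain of C5, C9, C1 and C8 at both its ends to the pair C6 and C2. C1-C9 rises to a double bond. C8-C1, C9-C5 and C6-C2 each drop to a single bond. C9 carries the chlorine atom throughout, and C2 carries both cyano groups. The product holds a six-membered ring made of C2, C5, C9, C1, C8 and C6. At the transition state the reacting atoms form a ring of six atoms. The step drawn here, read from left to right, is a Diels-Alder reaction.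

There is one saddle point here, yet its height can be quoted in several ways. Which energy is meant, and counted from where? How far does the figure move from one kind of energy to the next? How far does it move from one level of theory to another?

Energies are given in electronic energy at ωB97M-V/def2-TZVP//B3LYP-D3(BJ)/def2-SVP in the gas phase and a barrier is counted from the separated molecules, unless something else is named. The step then has a barrier of 16.1 kcal/mol above the separated molecules, in electronic energy at ωB97M-V/def2-TZVP//B3LYP-D3(BJ)/def2-SVP in the gas phase.

The first term beyond the bare electronic energy is the zero-point energy, and the calculation arrives at a barrier of 17.6 kcal/mol above the separated molecules, in electronic energy with zero-point energy at ωB97M-V/def2-TZVP//B3LYP-D3(BJ)/def2-SVP in the gas phase. The enthalpy comes next, and here the step shows a barrier of 17.0 kcal/mol above the separated molecules, in enthalpy at ωB97M-V/def2-TZVP//B3LYP-D3(BJ)/def2-SVP in the gas phase. The free energy follows, where the step carries a barrier of 30.0 kcal/mol above the separated molecules, in free energy (harmonic, 1 atm) at ωB97M-V/def2-TZVP//B3LYP-D3(BJ)/def2-SVP in the gas phase. A separate treatment of the low modes brings a barrier of 30.7 kcal/mol above the separated molecules, in free energy (low modes after Grimme, 1 atm) at ωB97M-V/def2-TZVP//B3LYP-D3(BJ)/def2-SVP in the gas phase. For comparison, going from electronic energy to free energy (harmonic, 1 atm) at B3LYP-D3(BJ)/def2-SVP in the gas phase raises the barrier, counted from the separated molecules, by 13.9 kcal/mol.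

A free energy also refers to a standard state: the fixed concentration of each dissolved species, or the fixed pressure of a gas, at which the value is quoted. The reference for dissolved species gives a barrier of 28.1 kcal/mol above the separated molecules, in free energy (harmonic, 1 M) at ωB97M-V/def2-TZVP//B3LYP-D3(BJ)/def2-SVP in the gas phase. With the low modes treated separately as well, the same reference gives a barrier of 28.8 kcal/mol above the separated molecules, in free energy (low modes after Grimme, 1 M) at ωB97M-V/def2-TZVP//B3LYP-D3(BJ)/def2-SVP in the gas phase.

Now the geometries stay fixed and the electronic method alone changes. One set of structures, the saddle point and the minima on both sides as optimised at B3LYP-D3(BJ)/def2-SVP, gives a barrier in electronic energy above the separated molecules in the gas phase of 9.3 kcal/mol at B3LYP-D3(BJ)/def2-SVP, 13.4 kcal/mol at M06-2X/6-311+G(d,p), 7.4 kcal/mol at PBE0-D3(BJ)/def2-SVP and 16.1 kcal/mol at ωB97M-V/def2-TZVP. Taking the level of the geometries as the base, set against B3LYP-D3(BJ)/def2-SVP, M06-2X/6-311+G(d,p)//B3LYP-D3(BJ)/def2-SVP raises the barrier, counted from the separated molecules, by 4.1 kcal/mol; both barriers are in electronic energy in the gas phase. On the same base, set against B3LYP-D3(BJ)/def2-SVP, PBE0-D3(BJ)/def2-SVP//B3LYP-D3(BJ)/def2-SVP lowers the barrier, counted from the separated molecules, by 1.9 kcal/mol; both barriers are in electronic energy in the gas phase.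

What remains is where the step leads. The step has a reaction energy of -37.1 kcal/mol between the minima at the two ends of the path, in electronic energy at ωB97M-V/def2-TZVP//B3LYP-D3(BJ)/def2-SVP in the gas phase. The path shows a reaction energy of -32.8 kcal/mol between the minima at the two ends of the path, in electronic energy at B3LYP-D3(BJ)/def2-SVP in the gas phase.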